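We put the two reactants on the board, `C[C:5](/[N:4]=[CH:2]/N)=[CH2:7]` and `C=[CH:8]C`, and beside them the product `C=[C:8](C)[CH:2](N)[N:4]=[C:5](C)[CH3:7]`. The forecaster thought at once of an ene-type process. It pictured H8 handed from the vinylic carbon of the alkene to the methylene terminus of the azadiene. The forecaster reasoned that the same carbon would act both as the giver of the hydrogen and as the partner in the new carbon-carbon bond.

Let us read the drawings ourselves. C7-H8 forms, C2-C8 forms, and C8-H8 breaks. In the reactant C2-N4 is drawn double, and in the product it drops to a single bond. C5-N4 rises to a double bond, and C7-C5 drops to a single bond. The reacting atoms C2, N4, C5, C7, H8 and C8 make a ring of six atoms at the saddle point.

Now to the height of the barrier as the forecaster saw it. The forecaster argued that a vinylic bond to hydrogen would be strong and would have none of the allylic help of an ordinary ene reaction. It reasoned that the amino group on C2 should feed electrons into the neighbouring double bond, so that C2 would be a poorer electrophile. The forecaster thought that this conjugation would steady the reactant and would be gone in the product. From both arguments it expected a very high barrier.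

On the place of the hydrogen, the forecaster assumed a step with no great energy change in either direction, and it concluded that H8 should sit roughly in the middle between its two carbons. It expected the hydrogen to stand somewhat further from C8 than from C7. The forecaster reasoned that C7 would be a nucleophilic, enamine-like terminus that would take up the hydrogen with the character of a proton. The forecaster judged that the transition state would be central.

The energies are electronic energies at B3LYP-D3/TZVP in the gas phase, each side as the set optimised it, each molecule on its own: the energies and the saddle point come from the RGD1 data set, which assigned the saddle point to this reaction with a trained classifier and reports no path followed from it at a DFT level. Ours are the bond orders (Wiberg, IAO basis) and the IAO charges, at B3LYP-D3(BJ)/def2-SVP on the set's geometries.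

We begin with the hydrogen in the six-membered ring. The optimised saddle point has a C7-H8 distance of 1.40 Å at the transition state. For this forming bond, the forecast of 1.40 Å for C7-H8 came out exactly right, which counts as a hit. On the other side of H8 we find a C8-H8 distance of 1.35 Å. The forecast of 1.45 Å for C8-H8 came out 0.10 Å too long, which counts as a hit. The carbon-carbon contact comes out as a C2-C8 distance of 2.11 Å.

Next we ask what the bond orders say about the same three bonds. The hydrogen carries a bond order of 0.44 for C7-H8 and a bond order of 0.47 for C8-H8, and the new carbon-carbon bond has a bond order of 0.40 for C2-C8. In shares of the change: C7-H8 has made 47% of its change in bond order, and C8-H8 has made 50% of its change in bond order. For the carbon-carbon bond, C2-C8 has made 42% of its change in bond order. On average the three forming and breaking bonds stand at 46% of their change in bond order. As to the look of the saddle point, the blind forecast that the transition state would be central holds: the transition state is central.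

The backbone of the azadiene is worth a glance too. There the analysis shows a bond order of 1.31 for C2-N4 at the transition state, a bond order of 1.50 for C5-N4 and a bond order of 1.30 for C7-C5.

That leaves the energies. For the whole step the calculation gives a reaction energy that comes to -10.3 kcal/mol. At this level, and counted from the separate reactants, the step runs further downhill than the forecaster assumed. The way back has a 54.8 kcal/mol reverse barrier above the product. In the forward direction we have a barrier of 44.6 kcal/mol above the separate reactants. Against that number, the blind forecast of 75.0 kcal/mol for the barrier came out 30.4 kcal/mol too high.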